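Look at the reactant `[CH2:3]=[CH:5][O:9][CH2:8]/[CH:2]=[CH:1]/c1ccccn1` as drawn, and see what sits on the reacting atoms. C1 carries a pyridyl ring and is doubly bonded to C2. C2 is joined to the methylene carbon C8, and C8 hangs on the ether oxygen O9. On the other side of O9 stands a vinyl group, C5 and then the terminal methylene C3. Now compare the product `[CH2:8]=[CH:2][C@@H:1]([CH2:3][CH:5]=[O:9])c1ccccn1`. What has to happen? C3-C1 forms and O9-C8 breaks. C5-O9 rises to a double bond, and so the ether oxygen ends as an aldehyde oxygen. C8-C2 rises to a double bond. C3-C5 drops to a single bond, and C2-C1 drops to a single bond. The reacting atoms form a ring of six atoms at the transition state, in a chair shape.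

How high would you put the barrier from the structures alone? The forecaster reasoned that the pyridyl group on C1 would give up part of its conjugation with the alkene on the way up. It thought that the ring nitrogen could steady the charge developing on the allyl part (probably a mistake, since that charge is usually positive and a pyridine nitrogen withdraws electrons) and roughly offset that cost. A barrier close to that of an unsubstituted allyl vinyl ether, perhaps slightly above, was therefore expected. For the reaction energy, the forecaster argued that gaining a carbonyl group should release energy. It reasoned that the conjugation lost at C1 would take something back from that release.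

Before any number, fix the convention: energies are given in electronic energy at ωB97M-V/def2-TZVP//B3LYP-D3(BJ)/def2-SVP in the gas phase, unless something else is named, and a barrier is counted from the reactant at its lowest located minimum. For this saddle point the calculation finds a barrier of 34.2 kcal/mol in electronic energy above the reactant at its lowest located minimum at ωB97M-V/def2-TZVP//B3LYP-D3(BJ)/def2-SVP in the gas phase. The blind forecast of 30.0 kcal/mol for the barrier in electronic energy above the reactant at its lowest located minimum at ωB97M-V/def2-TZVP//B3LYP-D3(BJ)/def2-SVP in the gas phase lies 4.2 kcal/mol under the calculated value. The product side comes out with a reaction energy of -12.5 kcal/mol in electronic energy between the separate, relaxed molecules of the two sides at ωB97M-V/def2-TZVP//B3LYP-D3(BJ)/def2-SVP in the gas phase. On that quantity, the blind forecast of -16.0 kcal/mol for the reaction energy in electronic energy between the separate, relaxed molecules of the two sides at ωB97M-V/def2-TZVP//B3LYP-D3(BJ)/def2-SVP in the gas phase lies 3.5 kcal/mol under the calculated value.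

From where else can you count? Start from the other end point that the path itself offers, and you get a barrier of 31.6 kcal/mol in electronic energy above the minimum at the reactant end of the path at ωB97M-V/def2-TZVP//B3LYP-D3(BJ)/def2-SVP in the gas phase.

What do other levels say on the same structures? Side by side, on the geometries optimised at B3LYP-D3(BJ)/def2-SVP, the saddle point's and those of the minima on both sides, the barrier in electronic energy above the reactant at its lowest located minimum in the gas phase comes to 28.8 kcal/mol at B3LYP-D3(BJ)/def2-SVP, 34.5 kcal/mol at M06-2X/6-311+G(d,p), 35.3 kcal/mol at M06-2X/6-31G(d), 32.2 kcal/mol at PBE0-D3(BJ)/def2-SVP and 34.2 kcal/mol at ωB97M-V/def2-TZVP. Against the geometry's own level, going from B3LYP-D3(BJ)/def2-SVP to PBE0-D3(BJ)/def2-SVP//B3LYP-D3(BJ)/def2-SVP, in electronic energy in the gas phase, raises the barrier, counted from the reactant at its lowest located minimum, by 3.4 kcal/mol. Likewise, going from B3LYP-D3(BJ)/def2-SVP to M06-2X/6-311+G(d,p)//B3LYP-D3(BJ)/def2-SVP, in electronic energy in the gas phase, raises the barrier, counted from the reactant at its lowest located minimum, by 5.7 kcal/mol, and going from B3LYP-D3(BJ)/def2-SVP to M06-2X/6-31G(d)//B3LYP-D3(BJ)/def2-SVP, in electronic energy in the gas phase, raises the barrier, counted from the reactant at its lowest located minimum, by 6.6 kcal/mol.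

Last, which medium? For acetonitrile, going from the gas phase to a conductor-like polarizable continuum model of acetonitrile at B3LYP-D3(BJ)/def2-SVP, in electronic energy, lowers the barrier, counted from the reactant at its lowest located minimum, by 1.6 kcal/mol, and going from the gas phase to the SMD (solvation model based on density) continuum model of acetonitrile at B3LYP-D3(BJ)/def2-SVP, in electronic energy, lowers the barrier, counted from the reactant at its lowest located minimum, by 1.1 kcal/mol. For toluene, going from the gas phase to a conductor-like polarizable continuum model of toluene at B3LYP-D3(BJ)/def2-SVP, in electronic energy, moves the barrier, counted from the reactant at its lowest located minimum, by 0.8 kcal/mol, which counts as about the same, and going from the gas phase to the SMD (solvation model based on density) continuum model of toluene at B3LYP-D3(BJ)/def2-SVP, in electronic energy, moves the barrier, counted from the reactant at its lowest located minimum, by 0.5 kcal/mol, which counts as about the same.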